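The bonds to be made and broken, in `CC(C)O[C:4]1=[CH:9][CH2:7][CH2:3]1>>CC(C)O[C:4]([CH:9]=[CH2:7])=[CH2:3]`, are C7-C3, C7-C9, C4-C3 and C9-C4. The step drawn here, read from left to right, is an electrocyclic ring opening of a cyclobutene.

The reactant, `CC(C)O[C:4]1=[CH:9][CH2:7][CH2:3]1`, has a ring of four carbons: C4, C9, C7 and C3, joined in that order, with C3 bonded back to C4. The ring holds one double bond, C9-C4. C4 carries no hydrogen. Its third neighbour is the oxygen of an isopropoxy group, which links the ring to a carbon bearing two methyl groups and one hydrogen. C9, the other alkene carbon, carries one hydrogen. C7 and C3 are methylene carbons with two hydrogens each, and the single bond C7-C3 between them is the one ring bond that touches neither alkene carbon.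

That is the bond to go. C7-C3 breaks, and it is the one bond lost outright. No new link forms between atoms that stand apart in the reactant, and no hydrogen moves. The three other ring bonds stay in place and each changes its order. In the product, `[CH2:7]=[CH:9][C:4](=[CH2:3])OC(C)C`, the ring has opened to a chain of four carbons. C7-C9 rises to a double bond, C4-C3 rises to a double bond, and C9-C4 drops to a single bond linking the two. C3 and C7 are now terminal methylene carbons, and the isopropoxy oxygen stays on C4, an inner carbon of the chain.

Barriers from the reactant at its lowest located minimum, in electronic energy, in the gas phase, on geometries optimised at B3LYP-D3(BJ)/def2-SVP. From B3LYP/def2-SVP to B3LYP-D3(BJ)/def2-SVP this step's barrier goes from 38.4 kcal/mol to 37.8 kcal/mol: by -0.6 kcal/mol. Among the 208 steps of its class computed alike the median move is -0.7 kcal/mol; between -1.0 kcal/mol and +0.1 kcal/mol lie eight of ten: this step lies inside that span. What to allow for on a next step of this class computed alike: 0.8 kcal/mol around the barrier at B3LYP/def2-SVP with the class's median added, as in eight of ten or more of these steps. This step's own sum, 37.7 kcal/mol, misses its barrier at B3LYP-D3(BJ)/def2-SVP by 0.1 kcal/mol: within the allowance.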